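Which bonds, named by their atom labels, have to be made and broken in `N=[C:5]=[N:2][C:4](=O)[NH2:7]>>[H]/N=[C:5](\[N:2]=[C:4]=O)[NH2:7]`? The bonds that change in this step: a carbon-nitrogen bond forms, a carbon-nitrogen bond breaks, a carbon-nitrogen single bond becomes a double bond and a carbon-nitrogen double bond becomes a single bond; the members of its class, steps that start from one molecule, drawn from a public data set and recomputed here, share this pattern. Of a structure only the changing bonds, and which of them have an atom in common, decide on membership; 10 non-hydrogen atoms is the largest member's size. N7-C5 is the bond to make and C4-N7 is the bond to break. What are you looking at in the reactant? One open chain of heavy atoms, with C5 as the central carbon of two cumulated double bonds, one to N2 and one to a nitrogen carrying a hydrogen. N2 carries no hydrogen and is joined by a single bond to C4. C4 is a carbonyl carbon, holding its oxygen by a double bond and the amino nitrogen N7 by a single bond. How are N7 and C5 connected in the reactant? Along the chain, through C4 and N2. Which atoms react? C4, N2, C5 and N7, and at the saddle point they form a ring of four atoms. N2-C5 drops to a single bond and C4-N2 rises to a double bond. What is new in the product? It is an isocyanate: C4 now holds N2 and its oxygen, each by a double bond, and C5 now bears the amino group of N7 and holds N2 by a single bond. Measured from the minimum at the reactant end of the path, the two barriers share one level, B3LYP-D3(BJ)/def2-SVP in the gas phase, which also gave geometries and harmonic frequencies; in this class one molecule passes through the saddle point. No vibration is ever at rest; what all of them keep at absolute zero is the zero-point energy, and its change enters the barrier. This step has an electronic barrier of 37.2 kcal/mol; with zero-point energy it stands at 36.6 kcal/mol: a correction of -0.6 kcal/mol. Over 99 counted steps of the class: a median correction of -1.6 kcal/mol, -2.5 kcal/mol to -0.8 kcal/mol for four in five; this step's correction lies over that range. An estimate for a further step of the class: its electronic barrier with 1.6 kcal/mol taken off, give or take 0.9 kcal/mol; at least four counted steps in five bear that out. Tried on this step: 37.2 kcal/mol with 1.6 kcal/mol taken off comes to 35.6 kcal/mol; the calculation gives 36.6 kcal/mol: 1.0 kcal/mol off, outside the margin.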